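The ring of five reacting atoms at the transition state of this step is assembled from two partners: `C[N-:5][N+:8]#[C:4]C(F)(F)F.CO[C:7]#[C:1]C>>CO[c:7]1[c:4](C(F)(F)F)[n:8][n:5](C)[c:1]1C`. Three of these atoms come from the nitrile imine on the left. Its chain runs from N5, which carries a methyl group and a formal negative charge, through N8, which carries a formal positive charge, to C4, which carries the trifluoromethyl group. N8 and C4 are drawn with a triple bond between them, and N8 bears no group of its own. The other two atoms come from the alkyne, whose triple bond joins C7, bearing a methoxy group, to C1, bearing a methyl group. Each partner thus offers two ends, C4 and N5 in the nitrile imine, C7 and C1 in the alkyne. The product as drawn says which ends meet: the methoxy-bearing C7 stands next to the trifluoromethyl-bearing C4, and the methyl-bearing C1 stands next to N5. Two bonds must therefore form, C4-C7 and N5-C1, and both form in the same step. The product is a pyrazole, a five-membered ring that runs N5, N8, C4, C7, C1 and back to N5. The triple bonds drawn in the two partners, C4-N8 and C7-C1, stand as ring bonds in the pyrazole, and the formal charges on N5 and N8 are gone. Every substituent stays on the atom that carried it, and every atom of both partners ends up in the one product, so the step is an addition with no leaving group. How high is the saddle point between the two partners and the pyrazole? Each number in a solvent rests on single points at the gas-phase geometries, in electronic energy at B3LYP-D3(BJ)/def2-SVP, and is set against the gas phase; the barrier is counted from the complex of the two partners; up to 0.5 kcal/mol counts as about the same. For this step the calculation gives a barrier of 12.3 kcal/mol in the gas phase. For acetonitrile, the conductor-like model raises the barrier by 0.7 kcal/mol; SMD raises it by 1.0 kcal/mol. For toluene, the conductor-like model raises the barrier by 0.4 kcal/mol; SMD raises it by 0.6 kcal/mol: the first counts as about the same as in the gas phase. Acetonitrile and toluene leave the barrier about where the other does, 0.3 kcal/mol apart, both in the conductor-like model. The charges are IAO charges. The labelled atoms are C4, N8 and N5 of the nitrile imine and C7 and C1 of the alkyne; at them C4-C7 and N5-C1 form, and C4-N8, N8-N5 and C7-C1 drop in order. At the transition state the labelled atoms bear 0.17 e less charge, signs aside, than at the reactant end of the path. Take 100 steps computed alike whose labelled atoms bear over 0.10 e less charge, signs aside, at the transition state: acetonitrile in the conductor-like model lowers the barrier in 31 of them, leaves it about the same in 36 and raises it in 33; this step is among the 33 with the higher barrier; in SMD acetonitrile raises this step's barrier.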